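Looking at `c1([N+]([O-])=O)cc(S(/N=c2/n(c(C)[c:2](s2)[CH:1]=[CH2:8])C)(=O)=O)ccc1.[CH2:9][N:7](C)C>>c1cc(cc(c1)[N+]([O-])=O)S(=O)(=O)/N=c1\s[c:2]([CH:1][CH2:8][CH2:9][N:7](C)C)c(n1C)C`, the forecaster reasoned that the unpaired electron would sit on C1, next to the ring carbon C2. The change drawn is an attack of a carbon radical on the unsubstituted end of a vinyl arene. Which bonds have to change? As drawn, C8-C9 forms and C8-C1 turns into a single bond. What has to be known then is how high the barrier stands and how long C8-C9 is at the saddle point.

The forecaster expected the electron on C1 to spread into the ring, much as in a benzylic radical. It reasoned that the step should be clearly exothermic and that the transition state should come early.

What of the attacking radical? The forecaster judged it strongly nucleophilic because the lone pair on N7 would donate into the half-filled orbital at C9. It expected that same donation to stabilise the radical and leave it somewhat less reactive than a plain alkyl radical.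

And the substrate? The forecaster argued that the ring with its sulfonyl imine and the remote nitro-bearing arene would pull electron density. Ring nitrogen and sulfur were expected to offset this in part, but some polar charge transfer from the amine radical should still lower the barrier relative to a simple alkene.

What would the attraction between the partners do? The forecaster pictured the large polar substrate binding the amine radical through contacts with the sulfonyl group or the ring. It reasoned that this attraction would be partly given up at the addition geometry, so the barrier would exceed the small value expected for the separated species.

The bond length was reasoned in turn. An early transition state should leave the forming C8-C9 bond long. The forecaster judged it near the usual value for additions of stabilised radicals to conjugated alkenes.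

What stands behind any energy here? Energies are gas-phase electronic energy, measured from the two partners' complex. The coordinates and energies were taken from OrbMol v2, which is a neural network potential.

How much energy separates the two sides of the step? The calculation assigns it a reaction energy of -23.4 kcal/mol, between the two end minima. And how high is the climb? For this addition the calculation finds a 5.3 kcal/mol barrier. The blind guess of 7.0 kcal/mol for the barrier lies 1.7 kcal/mol over the calculated value. The barrier is counted from a single conformer and arrangement of the partners, and a lower one may exist.

What do the geometries say? For the vinyl bond the optimised structures have C8-C1 of length 1.33 Å at the path's reactant end, C8-C1 at 1.36 Å in the transition state and C8-C1 at 1.49 Å at the product end. The link from that group into the ring has a C1-C2 distance of 1.46 Å at the path's reactant end, C1-C2 at 1.44 Å at the transition state and C1-C2 at 1.38 Å at the product end. On the radical's side, the nitrogen and its carbon show N7-C9 measuring 1.38 Å at the start of the path, N7-C9 at 1.37 Å at the saddle and N7-C9 at 1.45 Å at the path's product end.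

That leaves the new bond itself, which has C8-C9 measuring 1.55 Å in the path's last minimum, against C8-C9 at 2.38 Å at the saddle. The forecast of 2.32 Å for C8-C9 is 0.06 Å shorter than the calculated value. The potential was fitted to ωB97M-V/def2-TZVPD.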